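`O=[S@:5]1[CH2:3][CH:2]=[CH:9][C@H:6](c2ncco2)[O:7]1`

A: In the ring as drawn, C6 carries an oxazole ring and is bonded to O7. S5 bears a further oxygen and is bonded to O7 and to the methylene C3. A double bond joins C2 and C9.

B: Write the step out.

A: As drawn, it runs `O=[S@:5]1[CH2:3][CH:2]=[CH:9][C@H:6](c2ncco2)[O:7]1>>O=[S:5]=[O:7].c1coc(/[CH:6]=[CH:9]/[CH:2]=[CH2:3])n1`. C3-S5 and C6-O7 are the two bonds that break. C3-C2, C9-C6 and S5-O7 rise to double bonds, and C2-C9 drops to a single bond.

B: How do we classify it?

A: As drawn, from left to right, this step is a retro-hetero-Diels-Alder loss of sulfur dioxide from a sultine to a diene.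

B: What would one expect from the structures alone?

A: The forecaster reasoned that sulfur dioxide would be a reluctant partner and that the ring would be held only weakly. The step should then be accessible, though two ordinary covalent bonds should need some real stretching. The forecaster argued that the growing C9-C6 double bond would conjugate with the oxazole ring and lower the barrier somewhat.

B: And the balance between the two ends?

A: Conjugation of the diene through the oxazole ring should pull the product energy down. Yet the forecaster concluded that the fragments would lie above the closed ring in electronic energy.

B: Now the calculation. Which barrier do we mean?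

A: Barriers are counted from the reactant at its lowest located minimum; unless something else is named they are given in electronic energy, in the gas phase, at ωB97M-V/def2-TZVP//B3LYP-D3(BJ)/def2-SVP. The saddle point stands at a barrier in electronic energy above the reactant at its lowest located minimum at ωB97M-V/def2-TZVP//B3LYP-D3(BJ)/def2-SVP in the gas phase that comes to 21.0 kcal/mol. The blind forecast of 25.0 kcal/mol for the barrier in electronic energy above the reactant at its lowest located minimum at ωB97M-V/def2-TZVP//B3LYP-D3(BJ)/def2-SVP in the gas phase came out 4.0 kcal/mol too high.

B: What comes first beyond the bare electronic energy?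

A: Zero-point energy is the vibrational energy that a molecule keeps even at absolute zero. With that term included, the step has a barrier in electronic energy with zero-point energy above the reactant at its lowest located minimum at ωB97M-V/def2-TZVP//B3LYP-D3(BJ)/def2-SVP in the gas phase that comes to 19.6 kcal/mol. Next comes a barrier in enthalpy above the reactant at its lowest located minimum at ωB97M-V/def2-TZVP//B3LYP-D3(BJ)/def2-SVP in the gas phase that comes to 19.6 kcal/mol.

B: And free energy?

A: The harmonic treatment gives a barrier in free energy (harmonic, 1 atm) above the reactant at its lowest located minimum at ωB97M-V/def2-TZVP//B3LYP-D3(BJ)/def2-SVP in the gas phase that comes to 19.8 kcal/mol. Its counterpart for the other standard state is a barrier in free energy (harmonic, 1 M) above the reactant at its lowest located minimum at ωB97M-V/def2-TZVP//B3LYP-D3(BJ)/def2-SVP in the gas phase that comes to 19.8 kcal/mol. The low modes enter through a barrier in free energy (low modes after Grimme, 1 atm) above the reactant at its lowest located minimum at ωB97M-V/def2-TZVP//B3LYP-D3(BJ)/def2-SVP in the gas phase that comes to 19.5 kcal/mol. The same treatment, in the other standard state, gives a barrier in free energy (low modes after Grimme, 1 M) above the reactant at its lowest located minimum at ωB97M-V/def2-TZVP//B3LYP-D3(BJ)/def2-SVP in the gas phase that comes to 19.5 kcal/mol.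

B: Same geometries, other levels?

A: The barrier in electronic energy above the reactant at its lowest located minimum in the gas phase, always with the saddle point and the minima on both sides as optimised at B3LYP-D3(BJ)/def2-SVP, comes to 14.0 kcal/mol at B3LYP-D3(BJ)/def2-SVP, 12.8 kcal/mol at B3LYP-D3(BJ)/6-31G(d), 20.9 kcal/mol at M06-2X/def2-TZVP, 20.6 kcal/mol at ωB97X-D/6-311+G(d,p) and 21.0 kcal/mol at ωB97M-V/def2-TZVP.

B: Set against the level of the geometry itself?

A: Taking them one at a time, set against B3LYP-D3(BJ)/def2-SVP, M06-2X/def2-TZVP//B3LYP-D3(BJ)/def2-SVP raises the barrier, counted from the reactant at its lowest located minimum, by 6.9 kcal/mol, both in electronic energy in the gas phase. Likewise, set against B3LYP-D3(BJ)/def2-SVP, ωB97X-D/6-311+G(d,p)//B3LYP-D3(BJ)/def2-SVP raises the barrier, counted from the reactant at its lowest located minimum, by 6.6 kcal/mol, both in electronic energy in the gas phase. Then, set against B3LYP-D3(BJ)/def2-SVP, B3LYP-D3(BJ)/6-31G(d)//B3LYP-D3(BJ)/def2-SVP lowers the barrier, counted from the reactant at its lowest located minimum, by 1.2 kcal/mol, both in electronic energy in the gas phase.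

B: Where does the step lead?

A: The step has a reaction energy in electronic energy between the minima at the two ends of the path at ωB97M-V/def2-TZVP//B3LYP-D3(BJ)/def2-SVP in the gas phase that comes to 2.6 kcal/mol. It also has a reaction energy in electronic energy between the minima at the two ends of the path at B3LYP-D3(BJ)/def2-SVP in the gas phase that comes to 1.4 kcal/mol. It likewise has a reaction energy in electronic energy between the separate, relaxed molecules of the two sides at ωB97M-V/def2-TZVP//B3LYP-D3(BJ)/def2-SVP in the gas phase that comes to 3.2 kcal/mol. The blind forecast of 8.0 kcal/mol for the reaction energy in electronic energy between the separate, relaxed molecules of the two sides at ωB97M-V/def2-TZVP//B3LYP-D3(BJ)/def2-SVP in the gas phase came out 4.8 kcal/mol too high.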